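`Cl[C:4]#[N+:9][N-:3]c1ccccc1.COC(=O)[C:1]#[N:8]`

Five atoms make the ring in which the bonds change: C4, N9, N3, C1 and N8, closing back on C4. I write the reaction down as drawn: `Cl[C:4]#[N+:9][N-:3]c1ccccc1.COC(=O)[C:1]#[N:8]>>COC(=O)[c:1]1[n:3](-c2ccccc2)[n:9][c:4](Cl)[n:8]1`. As drawn, from left to right, this step is a 1,3-dipolar cycloaddition of a nitrile imine to a nitrile. Partner A is `Cl[C:4]#[N+:9][N-:3]c1ccccc1`, which bears N3, C4 and N9, and partner B is `COC(=O)[C:1]#[N:8]`, which bears C1 and N8.

I read partner A along its chain. C4 carries the chlorine. N9 bears the formal plus. N3 bears the formal minus and the phenyl group. Then partner B. C1 carries the ester group, and N8 is the end of the triple bond to C1. C4-N9 is drawn triple too. Two bonds have to form, C4-N8 and N3-C1. That closes the ring. The phenyl group and the ester group end up on neighbouring ring atoms, N3 and C1. The chlorine stays on C4.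

I have my questions now. How long are the new bonds at the saddle point? How far has each come? Which partner gives electrons? What does the bending cost? How high is the barrier, and where does the step end?

I take the lengths to begin with. The saddle point has 2.13 Å for C4-N8 and 2.34 Å for N3-C1 at the transition state. Next, how far has each bond come? Bond orders are Wiberg bond orders in the IAO basis and charges are IAO charges, at B3LYP-D3(BJ)/def2-SVP. I read a C4-N8 bond order of 0.26 at the transition state and an N3-C1 bond order of 0.17. C4-N8 has made 20% of its change in bond order, and N3-C1 has made 13% of its change in bond order. What of the bonds that were already in the partners? The optimised structure has a C4-N9 bond order of 2.00, an N9-N3 bond order of 1.38 and an N8-C1 bond order of 2.63. Where on the path am I? The saddle point is early. I note that and go on. Along the path the bonds change in one stage. Is this a true saddle point? The structure has a single imaginary frequency of 261i cm-1.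

Now the electrons. Which way do they go? Partner A has given up 0.08 e of charge at the transition state, and partner B has taken up 0.08 e of charge at the transition state. What do the orbitals say? The gap from the HOMO of partner A to the LUMO of partner B at B3LYP-D3(BJ)/def2-SVP, 4.0 eV, is smaller than the gap from the HOMO of partner B to the LUMO of partner A at B3LYP-D3(BJ)/def2-SVP, 6.5 eV.

Now I need energies, and I fix the convention for them: barriers are counted from the complex of the two partners; unless something else is named they are given in electronic energy, in the gas phase, at ωB97M-V/def2-TZVP//B3LYP-D3(BJ)/def2-SVP. I start with the bending. The electronic distortion energy of partner B at B3LYP-D3(BJ)/def2-SVP in the gas phase, 1.9 kcal/mol, is smaller than that of partner A, 10.7 kcal/mol. The two bent partners then meet, with an electronic interaction energy of -14.1 kcal/mol between the two distorted partners at the transition state at B3LYP-D3(BJ)/def2-SVP in the gas phase. How high is the barrier? The calculation gives a 9.4 kcal/mol barrier in electronic energy above the complex of the two partners at ωB97M-V/def2-TZVP//B3LYP-D3(BJ)/def2-SVP in the gas phase. Where does the step end? It ends with a -84.6 kcal/mol reaction energy in electronic energy between the minima at the two ends of the path at ωB97M-V/def2-TZVP//B3LYP-D3(BJ)/def2-SVP in the gas phase.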